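The bonds to work on in `C/[CH:5]=[C:1](O)\[N:9]=[C:3](\N)O>>C[CH:5]1[C:3](N)(O)[N:9]=[C:1]1O` are C3-C5, which has to be made, and C1-C5, C1-N9 and C3-N9, which have to change their order. The class of this step gathers steps that start from one molecule, drawn from a public data set and recomputed alike, in each of which, as here, a carbon-carbon bond forms, a carbon-nitrogen single bond becomes a double bond, a carbon-carbon double bond becomes a single bond and a carbon-nitrogen double bond becomes a single bond. The sorting looks at the changing bonds and at which of them share an atom, at nothing beyond in the molecule; the members hold up to 10 non-hydrogen atoms.

The starting material is an open chain with two double bonds, C1-C5 and C3-N9, joined through the single bond C1-N9. C5 is the chain's carbon-carbon double bond end and bears a methyl group and one hydrogen. C1 bears a hydroxyl group and stands between C5 and N9. N9 bears no hydrogen and links C1 to C3. C3 bears a hydroxyl group and an amino group.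

In the step, C3-C5 forms between the two ends of this four-atom stretch. C1-C5 drops to a single bond, C1-N9 rises to a double bond, and C3-N9 drops to a single bond. What is new in the product is a ring of four atoms, closed through C3-C5, with C1-N9 as its one double bond. C3 is now a saturated ring carbon bearing the hydroxyl and amino groups, C5 a saturated ring carbon bearing the methyl group and one hydrogen, and C1 a ring carbon bearing its hydroxyl group on the double bond.

Geometries from B3LYP-D3(BJ)/def2-SVP; on them electronic energies in the gas phase, barriers from the minimum at the reactant end of the path. This step's barrier is 46.8 kcal/mol at M06-2X/def2-TZVP and 45.0 kcal/mol at ωB97M-V/def2-TZVP: it moves by -1.8 kcal/mol. Its class, 289 steps computed alike, has a median of -2.1 kcal/mol for that change, with eight of ten from -2.8 kcal/mol to -1.5 kcal/mol: this step lies inside that span. For a next step of this class computed alike, add the class's median to its barrier at M06-2X/def2-TZVP and allow 0.7 kcal/mol either way for the barrier at ωB97M-V/def2-TZVP: it held in eight of ten or more of these steps. Taken as it is, this step's barrier at M06-2X/def2-TZVP misses the one at ωB97M-V/def2-TZVP by 1.8 kcal/mol; with the median added it reads 44.7 kcal/mol and misses by 0.3 kcal/mol: within the allowance. This step is itself among the 289 steps counted.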